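The forecaster saw the structures and the bonds that change, and it saw none of the calculation's numbers. The drawing is this: `c12c(nc([nH]2)NCC[N:9](CCNc2nc3c(cccc3)[nH]2)C)cccc1.C[CH2:4][Br:7]>>c1ccc2c(c1)[nH]c(NCC[N+:9](C)([CH2:4]C)CCNc1nc3ccccc3[nH]1)n2.[Br-:7]`. As drawn, the step is an SN2 attack on an alkyl halide by a tertiary amine. On the left stand bromoethane and a tertiary amine: N9 bears a methyl group and two identical arms, and each arm runs through two carbons to an amino nitrogen on a benzimidazole ring. On the right, N9 bears four carbons and a positive charge, and bromide is the other product. N9-C4 forms and C4-Br7 breaks. What stayed hidden from the forecaster was any energy and any length at the saddle point.

The forecaster reasoned that two neutral partners turning into a cation and an anion should build up charge separation at the transition state. It thought this should raise the barrier. The forecaster also reasoned that the methyl group on C4 and the three groups on N9 should raise it further. Against that, the flexible arms should be able to bring their amino and ring hydrogens toward the departing bromine. The forecaster judged that these contacts should steady the developing bromide, and that they should lower the barrier. The alkyl groups on N9 should also help by steadying the positive charge. The barrier was therefore expected to stay below that of a plain amine and ethyl halide pair. At the saddle point the forecaster pictured C4-Br7 clearly stretched beyond its normal length. It expected N9-C4 to stay longer than a finished ammonium bond, because of the groups around it and the help from those hydrogens.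

Now to the calculation. A neural network potential named OrbMol v2 gave geometries and energies. Values are gas-phase electronic energy, counted from the complex of both partners, if nothing else is said. For this step the calculation yields a barrier of 32.0 kcal/mol. The blind guess of 21.0 kcal/mol for the barrier came out 11.0 kcal/mol too low. The path was followed from a single starting conformer.

Next come the two changing bonds. GFN2-xTB gave charges and Wiberg bond orders. The bond to N9 comes first, and the product side shows an N9-C4 distance of 1.53 Å at the path's end. The saddle point has a bond order of 0.36 for N9-C4 at the transition state, with N9-C4 measuring 1.97 Å in the transition structure. The guess of 2.08 Å for N9-C4 lay 0.11 Å too long.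

The carbon-bromine bond is the other one to read, and the reactant side shows a C4-Br7 distance of 1.96 Å at the start of the path. The saddle point has a bond order of 0.49 for C4-Br7 at the saddle, with C4-Br7 measuring 2.59 Å at the saddle point. The forecast of 2.50 Å for C4-Br7 turned out 0.09 Å too short. The potential approximates ωB97M-V in def2-TZVPD.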